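On the left of `C[C:2](=O)[N:1](C)/[C:9](N)=[CH:7]\O>>C[C:2](=O)[CH:7](O)/[C:9](N)=[N:1]/C`, an acetyl group and a methyl group sit on N1, and an amino group sits on C9, the carbon next to N1. A carbon-carbon bond forms, a carbon-nitrogen bond breaks, a carbon-nitrogen single bond becomes a double bond and a carbon-carbon double bond becomes a single bond: this step and the other members of its class, steps that start from one molecule, taken from two public data sets and computed anew, share this pattern of bonds. The class takes in which changing bonds share an atom and leaves out all else in a structure; in size the members go up to 10 non-hydrogen atoms.

What kind of molecule is the reactant? N1 is an amide nitrogen: C2 bears the carbonyl oxygen and a methyl group. The same nitrogen is attached to C9, one end of the carbon-carbon double bond C9-C7. The other end of that double bond, C7, bears a hydroxyl group and one hydrogen. The molecule is an open chain as drawn.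

Which bonds change, and between which atoms? C2-C7 forms and N1-C2 breaks. N1-C9 rises to a double bond, and C9-C7 drops to a single bond. At the saddle point the reacting atoms N1, C2, C7 and C9 form a ring of four atoms.

What is new in the product? The acetyl group stands on C7, a saturated carbon that now bears this group, the hydroxyl group, one hydrogen and C9. C9 is an amidine carbon, with its amino group and a double bond to N1, and N1 bears the methyl group.

One level throughout, B3LYP-D3(BJ)/def2-SVP, gas phase, geometries and harmonic frequencies included; in this class one molecule passes through the saddle point; each barrier is taken from the minimum at the reactant end of the path. Zero-point energy is what a molecule's vibrations keep at absolute zero; a barrier takes in its change from starting point to saddle point. With zero-point energy the barrier of this step reads 52.4 kcal/mol, in electronic energy 55.0 kcal/mol: they differ by the correction, -2.6 kcal/mol. 194 steps counted for the class: a median correction of -2.3 kcal/mol, four in five between -3.1 kcal/mol and -1.6 kcal/mol; this step's correction lies inside that range. The rule to carry over: electronic barrier less 2.3 kcal/mol gives the barrier with zero-point energy, within 0.8 kcal/mol for at least four in five counted steps. The rule's answer for this step is 52.7 kcal/mol, the calculated barrier 52.4 kcal/mol; they part by 0.3 kcal/mol: inside the margin.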